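`C1CC1/[CH:4]=[S+:3]/[O-:5].FC(F)(F)[C:1]#[CH:7]`

A cyclopropyl group sits on C4 and a trifluoromethyl group on C1 in the reaction `C1CC1/[CH:4]=[S+:3]/[O-:5].FC(F)(F)[C:1]#[CH:7]>>FC(F)(F)[C:1]1=[CH:7][O:5][S:3][C@@H:4]1C1CC1`. The step drawn here, read from left to right, is a 1,3-dipolar cycloaddition of a sulfine (a thiocarbonyl oxide) to an alkyne.

What are the two molecules? The sulfine `[O-:5]/[S+:3]=[CH:4]/C1CC1` has a chain of three atoms: C4, S3 and O5. C4 carries one hydrogen and the cyclopropyl group, and a double bond joins it to S3. S3 bears the formal positive charge and O5, at the end of the chain, the formal negative charge. The alkyne `[CH:7]#[C:1]C(F)(F)F` is terminal: C7 carries one hydrogen, C1 carries the trifluoromethyl group, and a triple bond joins them.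

Which atoms meet? The two ends of the sulfine's chain, C4 and O5, take up new partners. C4 pairs with C1, the alkyne carbon that holds the trifluoromethyl group, so the carbon with the cyclopropyl group and the carbon with the trifluoromethyl group become neighbours. O5 pairs with C7, the alkyne carbon that holds the hydrogen.

Which bonds change? Two bonds form: C4-C1 and O5-C7. C4-S3 drops to a single bond, and C1-C7 drops to a double bond. The bond O5-S3 is drawn single on both sides of the arrow.

What is new in the product? The structure `FC(F)(F)[C:1]1=[CH:7][O:5][S:3][C@@H:4]1C1CC1` holds a five-membered ring with sulfur and oxygen side by side and one carbon-carbon double bond. The formal charges are gone, and C4 is drawn as a stereocentre.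

On geometries from B3LYP-D3(BJ)/def2-SVP throughout: electronic energies in the gas phase, with barriers from the separated molecules. Between B3LYP/def2-SVP and B3LYP-D3(BJ)/def2-SVP this step's barrier moves by -8.2 kcal/mol: from 13.9 kcal/mol to 5.7 kcal/mol. Over 511 steps of the class, computed alike, that change has a median of -8.9 kcal/mol; its middle eight tenths run from -10.6 kcal/mol to -6.8 kcal/mol: this step lies inside that span. The barrier at B3LYP/def2-SVP with the class's median added came within 2.1 kcal/mol of the barrier at B3LYP-D3(BJ)/def2-SVP in eight of ten or more of these steps: allow for as much on a next step of the class. Tried on this step: 5.0 kcal/mol expected, 5.7 kcal/mol found at B3LYP-D3(BJ)/def2-SVP: off by 0.7 kcal/mol, inside the allowance. The def2-SVP basis is too small for the bonds of oxidised sulfur. B3LYP-D3(BJ)/def2-SVP puts this step's barrier too low: on the same geometries ωB97M-V/def2-TZVP gives 16.5 kcal/mol.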